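The forecaster could see the structures, the bonds that change, the level and the medium, but no number of the calculation. The reaction as drawn is `c1ccc([N-:2][N+:9]#[CH:5])cc1.C[C:8]#[CH:4]>>C[c:8]1[cH:5][n:9][n:2](-c2ccccc2)[cH:4]1`. The step drawn here, read from left to right, is a 1,3-dipolar cycloaddition of a nitrile imine to an alkyne. Partner A is `[CH:5]#[N+:9][N-:2]c1ccccc1`, which bears N2, C5 and N9, and partner B is `[CH:4]#[C:8]C`, which bears C4 and C8.

As drawn, partner A is a chain of three heavy atoms, C5, N9 and N2, with a triple bond between C5 and N9, a single bond between N9 and N2, a formal positive charge on N9 and a formal negative charge on N2. C5 carries one hydrogen and N2 carries the phenyl group. Partner B has a triple bond between C8 and C4, with the methyl group on C8 and one hydrogen on C4. Two bonds form: C5-C8 joins the carbon end of partner A to the methyl-bearing carbon of partner B, and N2-C4 joins the phenyl-bearing nitrogen to the terminal carbon. These two new bonds close a five-membered ring made of C5, N9, N2, C4 and C8. N9 stands between the two ends of partner A and takes part in neither new bond. The product carries the methyl group on C8 and the phenyl group on N2, and C5 and C4 each keep their one hydrogen. What can be asked of these structures is how high the barrier stands, how long the two forming bonds are at the saddle point, and where on the path that saddle point lies.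

The forecaster reasoned that partner A should act as a nucleophile through its carbon end. It concluded that C5-C8 should be the more advanced of the two forming bonds. The forecaster thought that the phenyl group on N2 would spread the charge of partner A, and it reasoned that this group would hold back N2-C4 further. The forecaster expected N2-C4 to be the longer of the two at the saddle point. The forecaster argued that the step should release a great deal of energy on the way to the ring. It judged that the saddle point would be early, with both bonds only partly formed. The forecaster reasoned that bringing the two partners together should carry an entropic cost, and it expected that cost to show in the barrier above their complex.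

In the calculation, along the path the bonds change in one stage. The optimised saddle point has C5-C8 at 2.29 Å at the transition state. The forecast of 2.20 Å for C5-C8 is 0.09 Å shorter than the calculated value and counts as a hit. On the nitrogen side of the ring the structure has N2-C4 at 2.46 Å. The forecast of 2.50 Å for N2-C4 is 0.04 Å longer than the calculated value and counts as a hit. For comparison, the finished ring has C5-C8 at 1.42 Å at the product end of the path and N2-C4 at 1.37 Å.

How much bonding these distances carry is the next question. By bond order is meant the Wiberg bond order in the IAO basis, by charge the IAO charge, at B3LYP-D3(BJ)/def2-SVP. The new bonds show a bond order of 0.24 for C5-C8 at the transition state and a bond order of 0.18 for N2-C4. Bonds already present in the two partners stand at a bond order of 1.43 for N9-N2, a bond order of 2.12 for C5-N9 and a bond order of 2.63 for C8-C4. Set against the whole path, C5-C8 has covered 19% of the way to its product bond order, and N2-C4 has covered 14% of the way to its product bond order. The two forming bonds have made 16% of their change in bond order on average. The blind forecast that the transition state would be early holds: the saddle point is early.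

Among the frontier orbitals of the two partners, the gap from the HOMO of partner A to the LUMO of partner B at B3LYP-D3(BJ)/def2-SVP, 7.2 eV, is larger than the gap from the HOMO of partner B to the LUMO of partner A at B3LYP-D3(BJ)/def2-SVP, 5.8 eV. Judged by these gaps alone, the guess that partner A would act as the nucleophile does not hold at this level.

Now the energies. Here the level is ωB97M-V/def2-TZVP//B3LYP-D3(BJ)/def2-SVP in the gas phase, energies are told in free energy (harmonic, 1 M) and a barrier is measured from the complex of the two partners, save where something else is named. The step as a whole carries a reaction energy that comes to -95.0 kcal/mol between the minima at the two ends of the path, in free energy (harmonic, 1 M) at ωB97M-V/def2-TZVP//B3LYP-D3(BJ)/def2-SVP in the gas phase. For the surroundings, at B3LYP-D3(BJ)/def2-SVP, in electronic energy, a conductor-like polarizable continuum model of acetonitrile in place of the gas phase raises the barrier, counted from the separated molecules, by 1.6 kcal/mol. In the same way, at B3LYP-D3(BJ)/def2-SVP, in electronic energy, the SMD (solvation model based on density) continuum model of toluene in place of the gas phase moves the barrier, counted from the separated molecules, by 0.4 kcal/mol: the two values count as about the same. With the saddle point and the minima on both sides kept as optimised at B3LYP-D3(BJ)/def2-SVP, the barrier in free energy (harmonic, 1 M) above the complex of the two partners in the gas phase comes to 14.5 kcal/mol at B3LYP-D3(BJ)/def2-SVP, 15.3 kcal/mol at B3LYP-D3(BJ)/def2-TZVP, 17.9 kcal/mol at M06-2X/def2-TZVP, 17.5 kcal/mol at ωB97X-D/6-311+G(d,p) and 16.8 kcal/mol at ωB97M-V/def2-TZVP. The blind forecast of 18.0 kcal/mol for the barrier in free energy (harmonic, 1 M) above the complex of the two partners at ωB97M-V/def2-TZVP//B3LYP-D3(BJ)/def2-SVP in the gas phase lies 1.2 kcal/mol over the calculated value and counts as a hit.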